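`Clc1ccc([C:2]#[N+:3][O-:1])cc1.c1cncc([CH:9]=[CH2:6])c1`

The question is how high the barrier stands in four members of one ring-forming reaction that differ in the group on C2, and which other quantities change from member to member alongside it.

Two new bonds have to be made, C2-C6 and O1-C9, and no bond is lost outright. C2-N3, triple as drawn, drops to a double bond, and C6-C9, double as drawn, drops to a single bond. O1-N3 is drawn as a single bond on both sides, and the formal charges on O1 and N3 appear on the left side alone. Written with labels, the 4-chlorophenyl member is `Clc1ccc([C:2]#[N+:3][O-:1])cc1.c1cncc([CH:9]=[CH2:6])c1>>Clc1ccc([C:2]2=[N:3][O:1][C@@H:9](c3cccnc3)[CH2:6]2)cc1`. In the product the atoms C2, N3, O1, C9 and C6 close a ring of five atoms. At the transition state of every member the reacting atoms form a ring of five atoms as well.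

The partner `[CH2:6]=[CH:9]c1cccnc1` is the same throughout, with C6 as its methylene end and C9 as the carbon that bears the pyridine ring. The other partner carries the group that varies, and the labels O1, C2, N3, C6 and C9 name the same atoms in every member. That group is 4-chlorophenyl in `[O-:1][N+:3]#[C:2]c1ccc(Cl)cc1`, methyl in `C[C:2]#[N+:3][O-:1]`, 4-cyanophenyl in `N#Cc1ccc([C:2]#[N+:3][O-:1])cc1` and 4-fluorophenyl in `[O-:1][N+:3]#[C:2]c1ccc(F)cc1`. In every member a carbon of that group is bonded directly to C2, a reacting atom.

As drawn, the members fall into two groups. Three of them have a phenyl ring on C2, and the atom or group that tells them apart stands on the ring carbon across from the one bound to C2, outside the reacting ring, with the phenyl ring between it and C2. Within these three, the 4-chlorophenyl and 4-fluorophenyl members carry a halogen there and the 4-cyanophenyl member a cyano group. The methyl member forms a group of its own, with one carbon and its three hydrogens on C2 and no ring at that place.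

Several things are open. How high is the barrier in each member? Does the reaction energy change from member to member? At the transition state, how far have the new bonds come, how evenly do the bonds change, and what charges do the reacting atoms carry?

For the energies, what follows is electronic energy at ωB97M-V/def2-TZVP on geometries from B3LYP-D3(BJ)/def2-SVP in the gas phase wherever nothing else is named, with each barrier counted from the separated molecules. Set side by side, the barrier in electronic energy above the separated molecules at ωB97M-V/def2-TZVP//B3LYP-D3(BJ)/def2-SVP in the gas phase for the 4-chlorophenyl member, 12.1 kcal/mol, and that for the methyl member, 12.9 kcal/mol, are about the same. The remaining two members pair up in the same way: the barrier in electronic energy above the separated molecules at ωB97M-V/def2-TZVP//B3LYP-D3(BJ)/def2-SVP in the gas phase for the 4-cyanophenyl member, 11.8 kcal/mol, and that for the 4-fluorophenyl member, 12.2 kcal/mol, are about the same. The whole series has a range of 1.1 kcal/mol between the lowest and the highest value of the barrier in electronic energy above the separated molecules at ωB97M-V/def2-TZVP//B3LYP-D3(BJ)/def2-SVP in the gas phase in the series. Beside it stands a range of 1.3 kcal/mol between the lowest and the highest value of the barrier in electronic energy above the separated molecules at B3LYP-D3(BJ)/def2-SVP in the gas phase in the series.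

Now the reaction energy, from the separate reactants to the closed ring. In rising order of the reaction energy in electronic energy between the separate, relaxed molecules of the two sides at ωB97M-V/def2-TZVP//B3LYP-D3(BJ)/def2-SVP in the gas phase: the 4-cyanophenyl member, -50.4 kcal/mol, and the 4-chlorophenyl member, -49.8 kcal/mol, and the 4-fluorophenyl member, -49.6 kcal/mol, about the same; the methyl member, -48.3 kcal/mol.

The next place to look is the transition state, where C2-C6 and O1-C9 are forming. By bond order is meant the Wiberg bond order in the IAO basis, by charge the IAO charge, at B3LYP-D3(BJ)/def2-SVP. How far have the two new bonds come? On average the two forming bonds stand at 24% of their change in bond order at the transition state of the 4-chlorophenyl member, and on average the two forming bonds stand at 25% of their change in bond order at the transition state of the methyl member. On average the two forming bonds stand at 24% of their change in bond order at the transition state of the 4-cyanophenyl member, and on average the two forming bonds stand at 25% of their change in bond order at the transition state of the 4-fluorophenyl member. The transition state is early in all four members.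

One of the new bonds can also be followed as a distance. The optimised structures have O1-C9 measuring 2.45 Å at the transition state of the 4-chlorophenyl member, O1-C9 measuring 2.45 Å at the transition state of the methyl member and O1-C9 measuring 2.47 Å at the transition state of the 4-cyanophenyl member. The remaining structure has O1-C9 measuring 2.45 Å at the transition state of the 4-fluorophenyl member.

How evenly do the bonds change? The calculation finds a synchronicity of 0.74 at the transition state of the 4-chlorophenyl member, a synchronicity of 0.75 at the transition state of the methyl member and a synchronicity of 0.74 at the transition state of the 4-cyanophenyl member. The remaining member comes with a synchronicity of 0.74 at the transition state of the 4-fluorophenyl member.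

The charges come next, with the members as the contrast. The carbon that receives O1 appears as C9 with a charge of -0.11 e at the transition state of the methyl member, C9 with a charge of -0.10 e at the transition state of the 4-chlorophenyl member and C9 with a charge of -0.10 e at the transition state of the 4-cyanophenyl member. The remaining member has C9 with a charge of -0.10 e at the transition state of the 4-fluorophenyl member. And what of O1 itself, the atom that takes up the new bond to C9? In rising order of the charge on O1 at the transition state: the methyl member, -0.33 e; the 4-chlorophenyl member, -0.30 e, and the 4-cyanophenyl member, -0.30 e, and the 4-fluorophenyl member, -0.30 e, about the same.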